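`Cc1nc(N/N=C/c2c[nH]c3ccccc23)sc1[C:8](C)=[O:2].[FeH2:9]<-1<-2(<-[P:4](C(C)C)(CC[NH:3]2CC[P:5]1(C(C)C)C(C)C)C(C)C)<-[C-]#[O+]`

We begin with what stays the same on both sides of the step. The thiazole ring keeps its methyl group and its hydrazone chain, which runs out to the indole ring. On the metal, H9a, the carbon monoxide and the pincer all remain in place, and N3 keeps H3. Here is the whole step on the board: `Cc1nc(N/N=C/c2c[nH]c3ccccc23)sc1[C:8](C)=[O:2].[FeH2:9]<-1<-2(<-[P:4](C(C)C)(CC[NH:3]2CC[P:5]1(C(C)C)C(C)C)C(C)C)<-[C-]#[O+]>>Cc1nc(N/N=C/c2c[nH]c3ccccc23)sc1[C@H:8](C)[O-:2].[FeH+:9]<-1<-2(<-[NH:3](CC[P:5]2(C(C)C)C(C)C)CC[P:4]1(C(C)C)C(C)C)<-[C-]#[O+]`

The step is the shift of a hydride from a pincer complex of iron to a carbonyl group, as far as the ion pair. The two drawn molecules lie together as one complex at the start. OrbMol v2 (a neural network potential) supplied both geometries and energies.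

We read the metal first. In the starting complex Fe9 carries carbon monoxide and an amine pincer with two diisopropylphosphino arms. Ethane links join N3 to P4 and to P5, and each arm closes a ring through Fe9. Alongside these, Fe9 holds the hydrides H9b and H9a. On the organic partner, C8 is bonded to O2, to a methyl group and to the thiazole ring. In the drawing C8-H9b forms while Fe9-H9b breaks. In the end drawing, C8 carries the former H9b, O2, a methyl group and the thiazole ring, with one fixed handedness; O2 carries a negative charge and Fe9 a positive one.

The drawing leaves us some questions. Does H9b part from Fe9 entirely once it sits on C8? Does H3 on N3 take any part? How far has H9b travelled at the saddle point? What spin do we give the iron? And does the way back keep a real barrier once the vibrations of the moving hydrogen count?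

We take the shape point by point. Bond lengths at the start and the end are left out, as too few were checked. For those two points we keep to the drawn connections, and the saddle point carries the lengths.

We look first at the atoms in motion. C8-H9b is 1.55 Å in the transition state, and Fe9-H9b is 1.73 Å in the transition state. Then we turn to the oxygen and the amine hydrogen. O2···H3 is 2.04 Å at the saddle point, and N3-H3 is 1.02 Å at the transition state. At the transition state O2-C8 stands at 1.26 Å. Next come the atoms that frame the complex. Fe9-H9a stands at 1.51 Å at the transition state, and Fe9-P5 reads 2.24 Å at the saddle. At the saddle point Fe9-P4 measures 2.21 Å.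

We move on to the point after the step. The step ends at an ion pair, in which O2 is held by H3 on N3. Though it is not drawn, at the end H9b is still held by Fe9 as well.

Now we write the energies beside the three points. OrbMol v2 approximates ωB97M-V/def2-TZVPD; a small network trained at this level on similar steps corrected its electronic energies. The complex was taken as a singlet throughout. Barriers are counted from the starting form, as gas-phase electronic energy. From there the step takes a climb of 20.0 kcal/mol to the saddle point. The barrier starts from a single arrangement and conformer of the partners, and a lower one may exist. The end lies 18.1 kcal/mol above the start.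

That brings us to our last question. Zero-point energy is missing from the electronic energies, while a hydrogen moves in this step. In one direction, forward or back, the barrier is near the error of the method.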